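How high is the barrier of the step `c1cnc(cc1)/C=N/OC(/[CH:3]=[CH:2]/c1ccc(OC)c(c1)OC)=O.C1[CH:4]=[CH:6][CH:1]=[CH:5]1>>O=C([C@H:3]1[C@H:2](c2ccc(c(OC)c2)OC)[C@@H:4]2[CH:6]=[CH:1][C@H:5]1C2)O/N=C/c1ncccc1`, and how long are the two new bonds at its transition state?

The forecaster pictured both new bonds forming in a single step. The forecaster saw the structures, the bonds that change, the method and what was asked, but no number. In the substrate C2 carries the dimethoxyphenyl ring and C3 carries the ester group. In the cyclopentadiene C4 and C5 are the two ring carbons that bond to them. In the product C2-C4 and C3-C5 are new bonds, C2-C3, C4-C6 and C1-C5 drop to single bonds, and C6-C1 turns into a double bond.

Take the barrier first. The forecaster reasoned that the activated ester on C3 should lower the acceptor orbital of the alkene. It thought the oxime oxygen less donating than the oxygen of a plain alkyl ester. Against this the forecaster argued that the electron-rich ring on C2 should raise the acceptor level through conjugation. The forecaster expected part of that conjugation to be lost on pyramidalisation. The disubstituted alkene should also add hindrance. It concluded that the substrate should be less reactive than an acrylate. The forecaster reasoned that the aryl group should add a penalty to the barrier of an acrylate with cyclopentadiene. Dispersion attraction between the large substituents and the diene should pull part of that penalty back. From these two effects the forecaster inferred a single figure for the barrier.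

Next comes the geometry. The forecaster reasoned that the ester should polarise the alkene and make C2 the electrophilic end. That should favour earlier formation of C2-C4. The forecaster argued that the aryl group on C2 should block the approach and donate electron density into that carbon. It concluded that these two effects should cancel much of the preference. The forecaster expected a nearly synchronous transition state with C2-C4 the shorter of the two new bonds. From this it inferred a figure for each length.

Now to the calculation.

The reaction is a Diels-Alder reaction.

Both geometries and energies were taken from the neural network potential OrbMol v2. The potential approximates ωB97M-V/def2-TZVPD. Energies and geometries both include a correction from a small network taught on similar steps at the potential's target DFT level.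

Gas-phase electronic energy is meant, measured from the separate molecules.

For the step as a whole the computation finds a reaction energy that comes to -24.5 kcal/mol between the isolated, relaxed molecules of the two sides. The climb to the saddle point is a barrier that comes to 15.1 kcal/mol. The blind guess of 15.0 kcal/mol for the barrier lies 0.1 kcal/mol under the calculated value. A single initial conformer underlies the barrier.

GFN2-xTB provided the Wiberg bond orders and the charges.

How far have the bonds come at the transition state? The two new bonds appear with C2-C4 with a bond order of 0.34 at the saddle and C3-C5 with a bond order of 0.31. The old alkene bond of the substrate appears with C2-C3 with a bond order of 1.41. The ring of the cyclopentadiene carries C4-C6 with a bond order of 1.45, C6-C1 with a bond order of 1.41 and C1-C5 with a bond order of 1.46.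

For comparison, the product has C2-C4 of length 1.57 Å at the end of the path and C3-C5 at 1.57 Å at the path's product end.

Now the lengths you asked about. The optimised structure has C2-C4 measuring 2.17 Å in the transition state. The forecast of 2.20 Å for C2-C4 is 0.03 Å longer than the calculated value. For the other new bond the computation finds C3-C5 measuring 2.22 Å at the saddle. The guess of 2.24 Å for C3-C5 is 0.02 Å longer than the calculated value. The carbonyl group on the alkene lies away from the diene (exo), and the other approach is not told here.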